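`O=[N+]([O-])c1ccc(/[CH:7]=[CH:6]/[O:9][CH2:3][C:2]#[CH:1])cc1`

Your two bonds for today are C7-C1 and O9-C3, and you find them in this drawing: `O=[N+]([O-])c1ccc(/[CH:7]=[CH:6]/[O:9][CH2:3][C:2]#[CH:1])cc1>>O=[N+]([O-])c1ccc([C@H:7]([CH:1]=[C:2]=[CH2:3])[CH:6]=[O:9])cc1`. As drawn, from left to right, this step is a propargyl Claisen-type [3,3]-sigmatropic rearrangement to an allene.

What do you have on the left? The reactant is an ether with two different arms on O9. One arm is a vinyl unit: C6 carries one hydrogen and is double-bonded to C7, and C7 carries one hydrogen and a benzene ring with a nitro group para to the chain. That double bond is drawn trans. The other arm is a propargyl unit: C3 is a methylene carbon on O9, C2 and C1 share a triple bond, and C1 is the terminal carbon with its one hydrogen.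

And on the right? The product is an aldehyde: C6 is the carbonyl carbon, with O9 as its oxygen and one hydrogen. Its neighbour C7 is a stereocentre, drawn with one configuration, and it carries a hydrogen, the nitrophenyl ring, C6 and C1. The allene starts at C7: C1 bears one hydrogen, C2 is the carbon between the two double bonds, and C3 is a methylene end.

Which bonds are new, and which are gone? C7-C1 forms, joining the ends of the two arms, and O9-C3 breaks. C6-O9 rises to a double bond, C7-C6 drops to a single bond, and C3-C2 rises to a double bond. C2-C1 is a triple bond on the left and a double bond on the right. At the transition state the reacting atoms form a ring of six atoms: C7, C6, O9, C3, C2 and C1.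

The geometries come from B3LYP-D3(BJ)/def2-SVP and stay the same at both levels; reaction energies are differences between the reactant and the product, each at its lowest located minimum; the comparison is of electronic energies in the gas phase. This step's reaction energy is -15.1 kcal/mol at M06-2X/def2-TZVP and -18.9 kcal/mol at ωB97M-V/def2-TZVP, a shift of -3.8 kcal/mol. Over 197 counted steps of this class, the shift has its median at -3.1 kcal/mol; -3.8 kcal/mol to -2.7 kcal/mol holds eight of ten; this step, one of those counted, lies at the lower end of that span. For a further step of this class, its reaction energy at M06-2X/def2-TZVP less 3.1 kcal/mol stands for the one at ωB97M-V/def2-TZVP, with a margin of 0.7 kcal/mol, as far as that span reaches from the median; the margin tells how well the one level can stand in for the other in this class, not how accurate either is. On this step: -15.1 kcal/mol less 3.1 kcal/mol gives -18.2 kcal/mol; the calculation at ωB97M-V/def2-TZVP has -18.9 kcal/mol, 0.7 kcal/mol away, inside the margin.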